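`COCC(C)(C)[C@:1]1([Cl:7])[N:4]=[N:8]1`

Two nitrogen atoms, N4 and N8, are joined by a double bond, and both are bonded to the same carbon, C1. The diazirine ring has three members. C1 carries two further substituents. One is a chlorine atom, Cl7. The other is a quaternary carbon with two methyl groups and a methoxymethyl group on it, which places the ether oxygen three bonds away from C1. Neither nitrogen bears a substituent, and the drawing shows no formal charges.

Set side by side, the two sides of the reaction read `COCC(C)(C)[C@:1]1([Cl:7])[N:4]=[N:8]1>>COCC(C)(C)[C:1][Cl:7].[N:4]#[N:8]`. The step drawn here, read from left to right, is a loss of dinitrogen from a diazirine to a carbene.

The drawing tells which bonds change. C1-N4 and C1-N8 both break. N4-N8 is drawn double on the reactant side and triple on the product side. The two nitrogens leave as dinitrogen, `N#N`, and the carbene `COCC(C)(C)[C:1][Cl:7]` remains, with C1 bonded to Cl7 and to the quaternary carbon. The methoxymethyl group and the two methyl groups are drawn alike on both sides.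

The numbers along the path rest on two conventions. The charges are IAO charges and the bond orders are of Wiberg's kind, in the IAO basis. Barriers are counted from the minimum at the reactant end of the path; unless something else is named they are given in electronic energy, in the gas phase, at B3LYP-D3(BJ)/def2-SVP.

Where do C1-N4 and C1-N8 stand at a point on the climb? At 26% of the stretch of the path in which the bonds change the electronic energy at B3LYP-D3(BJ)/def2-SVP in the gas phase is 34.0 kcal/mol above the minimum at the reactant end of the path, with C1-N4 at 1.98 Å (bond order 0.61), C1-N8 at 1.69 Å (0.74).

Where does the transition state lie? 33% of the stretch of the path in which the bonds change lies before the transition state. Early or late is judged here by the bond orders: on average the two breaking bonds have come 41% of their way at the transition state (early under 40%, late over 60%), which makes it central; the place on the way, in per cent of the stretch, is a second measure.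

How high does the step climb from `COCC(C)(C)C1(Cl)N=N1`? The calculation gives a barrier of 35.0 kcal/mol at B3LYP-D3(BJ)/def2-SVP in the gas phase, in electronic energy, above the minimum at the reactant end of the path, beside a barrier of 35.3 kcal/mol at ωB97M-V/def2-TZVP//B3LYP-D3(BJ)/def2-SVP in the gas phase, in electronic energy, above the minimum at the reactant end of the path. The path runs in one stage.

Where do C1-N4 and C1-N8 stand on the descent? At 77% of the stretch of the path in which the bonds change the electronic energy at B3LYP-D3(BJ)/def2-SVP in the gas phase is 22.4 kcal/mol above the minimum at the reactant end of the path, with C1-N4 at 2.60 Å (bond order 0.09), C1-N8 at 2.32 Å (0.13). The point at 77% of that stretch is not the path's end: its energy stands 8.8 kcal/mol above the minimum at the product end of the path. The step as a whole has a 13.6 kcal/mol reaction energy at B3LYP-D3(BJ)/def2-SVP in the gas phase, in electronic energy, between the minima at the two ends of the path.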